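A first look at these structures goes to the three-nitrogen chain and the triple bond: `C/[N:5]=[N+:6](\C)[N-:9]C1CC1.FC[C:7]#[CH:8]>>C[N:5]1[N:6](C)[N:9](C2CC2)[CH:8]=[C:7]1CF`. As drawn, from left to right, this step is a 1,3-dipolar cycloaddition of an azimine to an alkyne. Here partner A is `C/[N:5]=[N+:6](\C)[N-:9]C1CC1`, which bears N5, N6 and N9, and partner B is `[CH:8]#[C:7]CF`, which bears C7 and C8. In partner A, N5 carries a methyl group and a double bond to N6. N6 carries the formal positive charge and a further methyl group, and N9 carries the formal negative charge and a cyclopropyl group. In partner B, C7 bears the fluoromethyl group and C8 is the terminal carbon with its hydrogen. Two bonds form, N5-C7 and N9-C8, and they close a five-membered ring of N5, N6, N9, C8 and C7. The product has a double bond between C7 and C8, and the N5-N6 double bond has become a single bond.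

The forecaster reasoned that an azimine was a high-energy dipole with a small gap between its frontier orbitals and those of a simple alkyne, and that this gap should keep the barrier down. It reasoned that the fluoromethyl group would lower the empty orbital of the alkyne and would put its larger coefficient on C8. The filled orbital of the dipole was expected to sit mainly on N9. The forecaster concluded that the interaction of N9 with C8 should be the dominant one. Both forming bonds were expected to remain long at the transition state, with N9-C8 the shorter of the two. The forecaster reasoned that the strong exothermicity should move the transition state toward the reactants, but that the uneven growth of the two bonds should hold it in the central region. It concluded that the transition state would be central.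

Now to the calculation, where what follows is electronic energy at B3LYP-D3(BJ)/def2-TZVP on geometries from B3LYP-D3(BJ)/def2-SVP in the gas phase wherever nothing else is named, with each barrier counted from the separated molecules. The frontier orbitals of the dipole come first, with the HOMO of partner A at -5.4 eV at B3LYP-D3(BJ)/def2-SVP and the LUMO of partner A at -0.6 eV at B3LYP-D3(BJ)/def2-SVP. The alkyne has the HOMO of partner B at -7.8 eV at B3LYP-D3(BJ)/def2-SVP and the LUMO of partner B at 0.1 eV at B3LYP-D3(BJ)/def2-SVP. Across the pair, the gap from the HOMO of partner B to the LUMO of partner A at B3LYP-D3(BJ)/def2-SVP, 7.1 eV, is larger than the gap from the HOMO of partner A to the LUMO of partner B at B3LYP-D3(BJ)/def2-SVP, 5.6 eV.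

Distortion is the first cost of the climb: the electronic distortion energy of partner B at B3LYP-D3(BJ)/def2-SVP in the gas phase, 11.0 kcal/mol, is smaller than that of partner A, 16.0 kcal/mol. The interaction of the two partners enters next: the 16.0 kcal/mol of electronic energy to distort partner A, the 11.0 kcal/mol of electronic energy to distort partner B and the electronic interaction energy of -17.2 kcal/mol between them add up to the barrier of 9.8 kcal/mol in electronic energy above the separated molecules at B3LYP-D3(BJ)/def2-SVP in the gas phase. With the final energies, the climb comes out as a barrier of 14.1 kcal/mol in electronic energy above the separated molecules at B3LYP-D3(BJ)/def2-TZVP//B3LYP-D3(BJ)/def2-SVP in the gas phase. The blind forecast of 15.0 kcal/mol for the barrier in electronic energy above the separated molecules at B3LYP-D3(BJ)/def2-TZVP//B3LYP-D3(BJ)/def2-SVP in the gas phase lies 0.9 kcal/mol over the calculated value and counts as a hit. For the overall change, the calculation arrives at a reaction energy in electronic energy between the separate, relaxed molecules of the two sides at B3LYP-D3(BJ)/def2-TZVP//B3LYP-D3(BJ)/def2-SVP in the gas phase that comes to -50.6 kcal/mol.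

The geometry of the saddle point comes next, and the optimised structure has N5-C7 measuring 2.18 Å at the transition state. The forecast of 2.35 Å for N5-C7 is 0.17 Å longer than the calculated value. The other forming bond stands at N9-C8 measuring 2.09 Å. The forecast of 2.15 Å for N9-C8 is 0.06 Å longer than the calculated value and counts as a hit. The finished ring has N5-C7 measuring 1.41 Å at the product end of the path and N9-C8 measuring 1.45 Å. Along the path the bonds change in one stage.

How far have the bonds come at the saddle point? Here charges are IAO charges and bond orders are Wiberg bond orders in the IAO basis, at B3LYP-D3(BJ)/def2-SVP. The two new bonds appear as N5-C7 with a bond order of 0.33 at the transition state and N9-C8 with a bond order of 0.37. The carbon-carbon bond and the two nitrogen-nitrogen bonds stand as C7-C8 with a bond order of 2.44, N5-N6 with a bond order of 1.29 and N6-N9 with a bond order of 1.28. Between the molecules, partner A has given up 0.09 e of charge at the transition state, and partner B has taken up 0.09 e of charge at the transition state. Measured against the product, N5-C7 has covered 30% of the way to its product bond order at the transition state, and N9-C8 has covered 36% of the way to its product bond order. The two forming bonds have made 33% of their change in bond order on average. The blind forecast that the transition state would be central does not hold: this is an early transition state.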